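Let us begin with what the forecaster could see: the drawing on our board and the bonds that change, and no number of any kind from the calculation. Here is the drawing: `CCC[C:9]1=[CH:7][C@@H:6]([B:8](OC)OC)[CH:4]=[CH:5]1>>CCC[C:9]1=[CH:5][C@H:4]([B:8](OC)OC)[CH:6]=[CH:7]1`. The step drawn here, read from left to right, is a [1,5]-sigmatropic shift of a boryl group around a cyclopentadiene ring. The two sides of this step are mirror images of one molecule, which a drawing without stereo marks does not show: the step is degenerate.

Let us read the structures slowly, as anyone at this board can. The ring has five carbons, and going round it in the structure on the left we meet C9, C7, C6, C4 and C5. C6 is the one saturated ring carbon there, and it holds B8, which carries two methoxy groups. C9 carries the propyl chain. The double bonds on the left are C9-C7 and C4-C5. On the right B8 stands on C4, the ring neighbour of C6, and the double bonds are C5-C9 and C6-C7. So B8-C6 breaks and B8-C4 forms. C6-C7 and C5-C9 rise to double bonds, and C4-C5 and C9-C7 drop to single bonds. That is all the drawing tells us, and it holds no height and no distance.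

The forecaster pictured boron with its empty p orbital staying bound to both C6 and C4 in a bridged three-centre arrangement. It reasoned that such a slide over the ring edge would be among the easiest changes open to this skeleton. The forecaster argued that the two alkoxy groups would donate into the empty orbital and would blunt the Lewis acidity of boron. It expected a barrier above that of a bare boryl group. The forecaster inferred one figure for the free-energy barrier from these two arguments. The forecaster judged that the propyl group on C9 would have almost no differential influence on the two sides. It concluded that the bond to C6 and the bond to C4 should be nearly equal in length at the transition state. It inferred a central transition state from that equality. Each partial boron-carbon bond was thought to be stretched past a normal single bond and was thought to be still clearly bonding. The forecaster assumed one shared value for the two distances.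

With that on the board, we turn to the calculation. The path runs in one stage. Take the boron on its starting carbon, where the calculation has B8-C6 measuring 1.60 Å at the reactant end of the path. Moving along the path, the same bond reaches B8-C6 measuring 1.81 Å at the transition state, and the forecast of 1.83 Å for B8-C6 was 0.02 Å too long, which counts as a hit. Now the bond to the receiving carbon, where the optimised structure has B8-C4 measuring 1.79 Å. The forecast of 1.83 Å for B8-C4 was 0.04 Å too long, which counts as a hit. The product closes this account with B8-C4 measuring 1.60 Å at the product end of the path.

Lengths are one way of looking at the bonding, and we can also count electrons: charges are IAO charges and bond orders are Wiberg bond orders in the IAO basis, at B3LYP-D3(BJ)/def2-SVP. Boron is held by a bond order of 0.49 for B8-C6 at the transition state and a bond order of 0.51 for B8-C4. The two ring bonds drawn double on the right show a bond order of 1.32 for C6-C7 and a bond order of 1.43 for C5-C9. The two drawn double on the left show a bond order of 1.30 for C4-C5 and a bond order of 1.41 for C9-C7. On boron itself we find 0.50 e on B8 at the reactant end of the path and 0.50 e on B8 at the transition state. The ring atom that starts with the boron carries -0.27 e on C6 at the reactant end of the path and -0.21 e on C6 at the transition state. The ring atom that receives it carries -0.15 e on C4 at the reactant end of the path and -0.21 e on C4 at the transition state.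

How far have the two bonds travelled at the top of the path? B8-C6 has made 48% of its change in bond order, and B8-C4 has made 55% of its change in bond order. The two forming and breaking bonds have made 52% of their change in bond order on average. The blind forecast that the transition state would be central holds: the transition state is central.

That leaves the energy, and we need its terms: unless something else is named, an energy here is a free energy (harmonic, 1 M) at PBE0-D3(BJ)/def2-TZVP on geometries from B3LYP-D3(BJ)/def2-SVP in the gas phase, and a barrier is counted from the minimum at the reactant end of the path. For the whole step the calculation has a reaction energy of 0.8 kcal/mol in free energy (harmonic, 1 M) between the minima at the two ends of the path at PBE0-D3(BJ)/def2-TZVP//B3LYP-D3(BJ)/def2-SVP in the gas phase. The height of the pass comes out as an 11.9 kcal/mol barrier in free energy (harmonic, 1 M) above the minimum at the reactant end of the path at PBE0-D3(BJ)/def2-TZVP//B3LYP-D3(BJ)/def2-SVP in the gas phase. The blind forecast of 16.0 kcal/mol for the barrier in free energy (harmonic, 1 M) above the minimum at the reactant end of the path at PBE0-D3(BJ)/def2-TZVP//B3LYP-D3(BJ)/def2-SVP in the gas phase was 4.1 kcal/mol too high.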